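`C/[N+:3]([CH2-:9])=[CH:2]\c1ccc([N+](=O)[O-])cc1.Br[C:4]#[CH:1]`

Five atoms make up the ring in which the bonds change: C2, N3, C9, C1 and C4. The ring runs from C2 to N3, from N3 to C9, from C9 to C1, from C1 to C4 and from C4 back to C2. Three of these atoms belong to one molecule, two to the other. The reaction as drawn is `C/[N+:3]([CH2-:9])=[CH:2]\c1ccc([N+](=O)[O-])cc1.Br[C:4]#[CH:1]>>C[N:3]1[CH2:9][CH:1]=[C:4](Br)[C@H:2]1c1ccc([N+](=O)[O-])cc1`.

As drawn, from left to right, this step is a 1,3-dipolar cycloaddition of an azomethine ylide to an alkyne.

Read the left side with care. N3 carries a methyl group and stands between C9 and C2. C9 is a methylene end with a formal negative charge. N3 has a formal positive charge and a double bond to C2, and C2 holds one hydrogen and the nitrophenyl group. In the second molecule, C4 bears the bromine and C1 bears the hydrogen.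

On the right side the five atoms form a closed ring, with the bromine still on C4 and the nitrophenyl group still on C2. Two bonds form: C2-C4 and C9-C1. C2-N3 drops to a single bond. C4-C1, triple as drawn on the left, is double as drawn on the right. The formal charges on N3 and C9 are gone, and C2 is a stereocentre in the drawn product.

Distances and heights are another matter: a drawing holds neither, and a sceptic takes neither on credit. They have to come from the calculation. Energies are given in electronic energy at B3LYP-D3(BJ)/def2-SVP in the gas phase and a barrier is counted from the complex of the two partners, unless something else is named. By bond order is meant the Wiberg bond order in the IAO basis, by charge the IAO charge.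

Start with the pair C2 and C4 and the pair C9 and C1, the atoms of the two new bonds. How far apart do they stand at the outset of the stretch, and at what energy? At 1% of the stretch of the path in which the bonds change, the electronic energy at B3LYP-D3(BJ)/def2-SVP in the gas phase is 2.1 kcal/mol above the complex of the two partners, with C2-C4 at 2.88 Å (bond order 0.05), C9-C1 at 2.74 Å (0.07).

Where on that stretch does the saddle point lie? The transition state lies at 23% of the stretch of the path in which the bonds change.

And how high is it, really? The climb comes out as a barrier of 4.0 kcal/mol above the complex of the two partners, in electronic energy at B3LYP-D3(BJ)/def2-SVP in the gas phase. Beside it stands a barrier of 4.4 kcal/mol above the complex of the two partners, in electronic energy at ωB97M-V/def2-TZVP//B3LYP-D3(BJ)/def2-SVP in the gas phase.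

How does that saddle point rate by the bond orders of C2-C4 and C9-C1? The two forming bonds have made 17% of their change in bond order at the transition state, on average: by that measure (under 40% early, over 60% late) it is early; where it lies on the way, in per cent of the stretch, is another measure. The path has a single stage.

Now test C2-C4 and C9-C1 again, at a point beyond the saddle. What lengths, what bond orders and what energy stand there? At 51% of the stretch of the path in which the bonds change, the electronic energy at B3LYP-D3(BJ)/def2-SVP in the gas phase is 7.2 kcal/mol below the complex of the two partners, with C2-C4 at 2.24 Å (bond order 0.47), C9-C1 at 2.09 Å (0.60). At 51% of that stretch the path is not yet at its end: the energy there lies 71.6 kcal/mol above the minimum at the product end of the path. Then comes a reaction energy that comes to -78.8 kcal/mol between the minima at the two ends of the path, in electronic energy at B3LYP-D3(BJ)/def2-SVP in the gas phase.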